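`[cH:6]1[c:5]([c:2](cc(C(C)C)c1)[Br:3])-[n:9]1[c:1]2[n:10]ccc(c2c[cH:8]1)C`

A: Start with the neighbours of the N9-C5 bond in this drawing: `[cH:6]1[c:5]([c:2](cc(C(C)C)c1)[Br:3])-[n:9]1[c:1]2[n:10]ccc(c2c[cH:8]1)C`.

B: Next to the axis, C2 bears a bromine, C6 bears a hydrogen, C1 belongs to a fused ring and C8 bears a hydrogen.

A: What kind of motion does this bond allow?

B: The motion is the passage of two joined aromatic rings through a common plane.

A: Going through the plane brings C1 past C6 and C8 past C2.

B: Only this passage was computed, not the one that brings C1 past C2.

A: What supplied the numbers?

B: A neural network potential named OrbMol v2 gave both energies and geometries.

A: Before any number existed, the forecaster read the drawing alone and set the isopropyl group aside, for it sat para to the bond, on the axis, and had little influence. In the flat form, bromine had to pass H8 while H6 sat near N10, and that second contact looked benign, perhaps mildly attractive, with the lone pair of N10 facing H6, so nearly all the strain was laid on the bromine and H8. The outward splay of the exterior angles of the five-membered ring carried H8 away from the aryl ring, which made the contact gentler than in a comparable biaryl built from two six-membered rings. The bond could stretch and the rings could bend a little to relieve it, and flattening recovered some conjugation between the rings. The forecaster therefore settled on a modest barrier. The large bromine still had to hold the minimum clearly twisted, though short of perpendicular, as the open side near N10 and residual conjugation favoured some flattening.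

B: The potential was built to copy ωB97M-V in def2-TZVPD.

A: What did the rings do?

B: The twist of one ring against the other reads 0° in the transition structure, against about 60° in the form it leaves and about 60° in the form it reaches. At the saddle point the dihedral angle C1-N9-C5-C2 comes to 180°.

A: And the forecast for the start?

B: The guess of 58° for the twist at the start was about 2° too narrow.

A: What did the bond itself do?

B: N9-C5 moves from 1.42 Å through 1.43 Å in the transition state to 1.42 Å. The angle C8-N9-C5 reads 127° in the transition structure, against 126° in the form it leaves and 126° in the form it reaches.

A: Which contacts tighten?

B: Where C1 passes C6, N10···H6 closes to 2.01 Å in the transition structure. At the saddle point, where C8 meets C2, H8···Br3 is down to 2.36 Å.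

A: Now the energy. Counting starts at the starting minimum, with gas-phase electronic energy.

B: The computation yields a barrier of 9.6 kcal/mol.

A: One initial conformer underlies the barrier.

B: The end lies at 0.0 kcal/mol against the start, which counts as level.

A: And the forecast for the energy?

B: The guess for the barrier, 5.0 kcal/mol, ended up 4.6 kcal/mol too low.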